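Student: How close can somebody get to the barrier and the transition-state geometry of this acetyl shift from the drawn structures alone?

Let us begin with what the forecaster could see and what was hidden. It had the reactant `C[C:8](=O)[C:4](=[O:9])/[C:1](N)=[CH:7]\[NH2:3]` and the product `C[C:8](=O)[C@H:7]([C:1](N)=[C:4]=[O:9])[NH2:3]`, the list of bonds that change, the level of theory and the medium. It saw no energy, no length and no bond order from the calculation.

Read the drawings yourself. In the reactant the acetyl carbon C8 is bonded to the ketone carbon C4. C4 is bonded to C1, and C1 carries an amino group and a double bond to C7. C7 bears the amino nitrogen N3. In the product the acetyl group stands on C7. The bond C4-C8 breaks and the bond C8-C7 forms. The bond C4-C1 rises to a double bond, and the bond C1-C7 drops to a single bond. C4 keeps its oxygen O9 and ends as the middle carbon of a ketene unit. At the saddle point four of the labelled atoms, C8, C4, C1 and C7, make up a ring, and a changing bond lies outside it.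

Now the reasoning from the structures. The forecaster pictured a single acyl migration through a bridged arrangement, with C8 expected to be partly bonded to both C4 and C7. It reasoned that such a shift should be costly, since the migrating carbon would have to carry two partial bonds while the pi system reorganises without help from a base or a solvent. The forecaster thought that the two amino groups would push electron density toward C7 and should bring the cost down somewhat. It reasoned that the ketene product should be less stable than the conjugated reactant, so the saddle point was expected to lie late. On the geometry, the forecaster expected the breaking bond to be already long and the forming bond to be comparatively advanced.

Then the calculation, one item at a time. On the course of the path, the path runs in one stage. The saddle point has a single imaginary frequency of 598i cm-1. Within that mode, C4-C8 makes up 62% of the stretching of the two forming and breaking bonds in the imaginary mode, and C8-C7 makes up 38% of the stretching of the two forming and breaking bonds in the imaginary mode.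

Take the breaking bond. It starts with C4-C8 at 1.54 Å at the reactant end of the path. The optimised saddle point has C4-C8 at 2.01 Å at the transition state. On this length, the forecast of 2.05 Å for C4-C8 is 0.04 Å longer than the calculated value and counts as a hit.

The forming bond comes next in our list. The same structure shows C8-C7 at 2.21 Å. The forecast of 1.80 Å for C8-C7 is 0.41 Å shorter than the calculated value. For scale, the finished bond has C8-C7 at 1.54 Å at the product end of the path.

How far have the bonds come in terms of bond order? A word on definitions: the bond orders are of Wiberg's kind, in the IAO basis and the charges are IAO charges, at B3LYP-D3(BJ)/def2-SVP. The computed structure carries a C4-C8 bond order of 0.39 at the transition state and a C8-C7 bond order of 0.31. Expressed as progress, C4-C8 stands at 60% of its change in bond order, and C8-C7 stands at 33% of its change in bond order. The framework bonds can be read beside them: the saddle point shows a C4-C1 bond order of 1.49 and a C1-C7 bond order of 1.04. Outside the ring it shows a C4-O9 bond order of 1.76 and an N3-C7 bond order of 1.32. For the migrating pair as a whole, on average the two forming and breaking bonds stand at 46% of their change in bond order. As for where the saddle point stands along the path, the blind forecast that the transition state would be late does not hold: the saddle point is central.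

That leaves the energies. The convention comes with them: unless something else is named, an energy here is an electronic energy at M06-2X/def2-TZVP on geometries from B3LYP-D3(BJ)/def2-SVP in the gas phase, and a barrier is counted from the minimum at the reactant end of the path. Between the two minima the calculation finds a reaction energy of 16.0 kcal/mol in electronic energy between the minima at the two ends of the path at M06-2X/def2-TZVP//B3LYP-D3(BJ)/def2-SVP in the gas phase. The climb to the saddle point is a barrier in electronic energy above the minimum at the reactant end of the path at M06-2X/def2-TZVP//B3LYP-D3(BJ)/def2-SVP in the gas phase that comes to 67.8 kcal/mol. Regarding that height, the blind forecast of 45.0 kcal/mol for the barrier in electronic energy above the minimum at the reactant end of the path at M06-2X/def2-TZVP//B3LYP-D3(BJ)/def2-SVP in the gas phase lies 22.8 kcal/mol under the calculated value.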